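`COC(=O)[C:9](/[CH:7]=[N:5]/c1c(F)c(F)c(F)c(F)c1F)=[N+:6]=[N-:3]`

A methyl ester sits on C9 and a pentafluorophenyl ring sits on N5 in this step: `COC(=O)[C:9](/[CH:7]=[N:5]/c1c(F)c(F)c(F)c(F)c1F)=[N+:6]=[N-:3]>>COC(=O)[c:9]1[cH:7][n:5](-c2c(F)c(F)c(F)c(F)c2F)[n:3][n:6]1`. The step drawn here, read from left to right, is a ring closure of an alpha-diazoimine to a 1,2,3-triazole. The left side is one open-chain molecule. C9 carries the ester through its carbonyl carbon, and it also carries the diazo unit, in which N6 is the central nitrogen with the positive formal charge and N3 is the end nitrogen with the negative one. C7 is a carbon with one hydrogen, and C7-N5 is drawn as the double bond of the imine. All five free positions of the aryl ring on N5 bear fluorine, including both positions next to the carbon attached to N5. N3 and N5 are not bonded on the left; they stand at the two ends of the chain N3, N6, C9, C7, N5. The right side is one molecule too, an isomer of the left, and it is a triazole: a ring of five atoms. N5-N3 forms, and this new bond joins the two ends of that chain. With the triazole written in alternating single and double bonds, C7-C9 rises to a double bond, and N5-C7 and N6-C9 each drop to a single bond. No pair of atoms bonded on the left comes apart on the right, so the drawing shows no bond gone outright. The formal charges of the diazo unit are absent on the right, where the three nitrogens stand in a row.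

In this class one molecule becomes another; both reaction energies are differences between the reactant and the product, each at its lowest located minimum, product side less reactant side; geometries, harmonic frequencies and energies are all computed at B3LYP-D3(BJ)/def2-SVP in the gas phase; free energies are for ideal gases at 298.15 K, each species at 1 atm. The correction of this step is +2.8 kcal/mol: its reaction energy is -8.0 kcal/mol in electronic energy and -5.2 kcal/mol in free energy. By itself the entropy term is +1.9 kcal/mol: no molecule is gained or lost, so little free motion is traded for vibration or back; the rest of the correction, +0.9 kcal/mol, is zero-point energy and thermal enthalpy. Over 14,077 computed steps of every class in which one molecule becomes another (up to 26 non-hydrogen atoms), around a median of 0.0 kcal/mol, four in five of the corrections lie from -1.7 kcal/mol to +2.8 kcal/mol; for any such step of a class not counted here the electronic reaction energy stands as the estimate; margin 2.8 kcal/mol. In this one class 92 steps are counted: median correction +3.1 kcal/mol, four fifths of them between +2.3 kcal/mol and +3.7 kcal/mol; this step lies inside that range. The finer rule puts the reaction energy in free energy of a further step of the class at its electronic reaction energy plus 3.1 kcal/mol, margin 0.8 kcal/mol (how far that range reaches from its median); neither margin says how accurate a reaction energy is at this level: each measures the spread of the correction. On this step the coarser rule adds nothing: -8.0 kcal/mol against -5.2 kcal/mol computed, 2.8 kcal/mol apart, inside the coarser rule's margin of 2.8 kcal/mol. The class's rule yields -8.0 kcal/mol plus 3.1 kcal/mol, that is -4.9 kcal/mol, and leaves 0.3 kcal/mol to the computed -5.2 kcal/mol: inside the class's margin of 0.8 kcal/mol; here the class's rule comes nearer.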